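`[CH:5]#[N+:8][CH2-:9].COC[C:6]#[CH:4]`

Question: what does "the barrier" of the step below mean, given that one saddle point can be quoted as several different numbers?

The bonds C5-C6 and C9-C4 have to be made in `[CH:5]#[N+:8][CH2-:9].COC[C:6]#[CH:4]>>COC[C:6]1=[CH:4][CH2:9][N:8]=[CH:5]1`, and no bond is drawn as broken. C6-C4, a triple bond in the alkyne, is drawn as a double bond in the product, and so is C5-N8, a triple bond in the ylide. C5 is the carbon at one end of the ylide, N8 stands in the middle, and C9 is the methylene end. As drawn, N8 bears a formal positive charge and C9 a formal negative one, and the product shows neither charge. C6 carries the methoxymethyl chain, and C4 is the terminal carbon of the alkyne. The two ends of the ylide bind the two alkyne carbons, so a ring closes. The product holds a ring of five atoms. The step drawn here, read from left to right, is a 1,3-dipolar cycloaddition of a nitrile ylide to an alkyne.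

How high does this saddle point stand above the separated molecules? How far does that height move from one kind of energy to the next? And what happens to it when the standard state changes?

One convention comes before any number: here the level is ωB97M-V/def2-TZVP//B3LYP-D3(BJ)/def2-SVP in the gas phase, energies are told in electronic energy and a barrier is measured from the separated molecules, save where something else is named. The starting value, from the bare electronic energy, is a 6.9 kcal/mol barrier above the separated molecules, in electronic energy at ωB97M-V/def2-TZVP//B3LYP-D3(BJ)/def2-SVP in the gas phase. Zero-point energy is the first correction, and with it the calculation arrives at an 8.0 kcal/mol barrier above the separated molecules, in electronic energy with zero-point energy at ωB97M-V/def2-TZVP//B3LYP-D3(BJ)/def2-SVP in the gas phase.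

The enthalpy of activation is the enthalpy of the saddle point minus that of the reactants, which adds thermal motion and pressure-volume work to the zero-point-corrected energy. Next on the ladder stands a 7.5 kcal/mol barrier above the separated molecules, in enthalpy at ωB97M-V/def2-TZVP//B3LYP-D3(BJ)/def2-SVP in the gas phase. The barrier, counted from the separated molecules, moves by 0.6 kcal/mol when enthalpy takes the place of electronic energy at B3LYP-D3(BJ)/def2-SVP in the gas phase: the two values count as about the same.

Free energy is the next kind, and the computed value is a 19.3 kcal/mol barrier above the separated molecules, in free energy (harmonic, 1 atm) at ωB97M-V/def2-TZVP//B3LYP-D3(BJ)/def2-SVP in the gas phase. The barrier, counted from the separated molecules, rises by 12.4 kcal/mol when free energy (harmonic, 1 atm) takes the place of electronic energy at B3LYP-D3(BJ)/def2-SVP in the gas phase. The treatment of the low modes is the next choice, and here the result is a 19.7 kcal/mol barrier above the separated molecules, in free energy (low modes after Grimme, 1 atm) at ωB97M-V/def2-TZVP//B3LYP-D3(BJ)/def2-SVP in the gas phase.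

The standard state is the last choice on the ladder. With harmonic modes, the saddle point carries a 17.4 kcal/mol barrier above the separated molecules, in free energy (harmonic, 1 M) at ωB97M-V/def2-TZVP//B3LYP-D3(BJ)/def2-SVP in the gas phase. With the low modes after Grimme, it carries a 17.8 kcal/mol barrier above the separated molecules, in free energy (low modes after Grimme, 1 M) at ωB97M-V/def2-TZVP//B3LYP-D3(BJ)/def2-SVP in the gas phase.

Where does the step lead? The step shows a -89.7 kcal/mol reaction energy between the minima at the two ends of the path, in electronic energy at B3LYP-D3(BJ)/def2-SVP in the gas phase. It also shows a -92.6 kcal/mol reaction energy between the minima at the two ends of the path, in electronic energy at ωB97M-V/def2-TZVP//B3LYP-D3(BJ)/def2-SVP in the gas phase.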